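Let us take this one slowly, starting at the reactant end of the path, where every bond is still as drawn. The molecule is `O=C1C[N:1](O)[CH:7]1[N:2]=[C:9]=O`. You see a ring of four atoms: the carbonyl carbon, a methylene carbon, the nitrogen N1 that carries a hydroxyl group, and the carbon C7. On C7 hangs an isocyanate group, bound through its nitrogen N2, and N2 is doubly bonded to the carbon C9, which carries the terminal oxygen.

Now look at the product, `O=C1C[N:1](O)[C:9](=O)[N:2]=[CH:7]1`. What is different? The ring has six atoms. N1 is now bonded to C9, so N1-C9 forms. N1 is no longer bonded to C7, so N1-C7 breaks. In the drawing C9-N2 drops to a single bond and C7-N2 rises to a double bond. N2 and C9 have been taken into the ring between C7 and N1. Which atoms take part? N1, C9, N2 and C7, and at the transition state the reacting atoms form a ring of four atoms.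

That leaves you with questions the drawing cannot answer. How high is the barrier? Where on the path does the transition state lie? How long are N1-C9 and N1-C7 at given points on the way, and what are their bond orders there?

Two conventions are needed for this. For the energies, barriers are counted from the minimum at the reactant end of the path; unless something else is named they are given in electronic energy, in the gas phase, at B3LYP-D3(BJ)/def2-SVP. For the bonds, bond orders are Wiberg bond orders in the IAO basis.

Walk along the path now and keep your eye on N1, the atom that both changing bonds share. Stop at a point on the way up and look at its distance to C9 on one side and to C7 on the other: 26% into the stretch of the path in which the bonds change, the electronic energy at B3LYP-D3(BJ)/def2-SVP in the gas phase stands at 33.0 kcal/mol above the minimum at the reactant end of the path; N1-C9 is 1.70 Å long (bond order 0.54), N1-C7 is 1.58 Å long (0.85).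

Where is the top? In the calculation, the transition state comes at 47% of the stretch of the path in which the bonds change. Is there anything else on the way, a second hump or a resting place? Here the path has a single stage.

Move on past the top, and again look at the two bonds of N1. Read the lengths and bond orders side by side with those you have just seen: 50% into the stretch of the path in which the bonds change, the electronic energy at B3LYP-D3(BJ)/def2-SVP in the gas phase stands at 38.9 kcal/mol above the minimum at the reactant end of the path; N1-C9 is 1.57 Å long (bond order 0.76), N1-C7 is 1.94 Å long (0.46).

Each bond also has a mark of its own along the way. For the new bond, N1-C9 is half changed at 31% of the stretch of the path in which the bonds change. For the old ring bond, N1-C7 is half changed at 49% of that stretch.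

And the height you asked about at the start? The path's own top corresponds to a barrier in electronic energy above the minimum at the reactant end of the path at B3LYP-D3(BJ)/def2-SVP in the gas phase that comes to 39.3 kcal/mol. What does a second method say on the same geometries? It yields a barrier in electronic energy above the minimum at the reactant end of the path at ωB97M-V/def2-TZVP//B3LYP-D3(BJ)/def2-SVP in the gas phase that comes to 39.5 kcal/mol.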